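For the step `C[C:4]#[N+:8][O-:1].CCO[C:6]#[CH:5]>>CCO[c:6]1[o:1][n:8][c:4](C)[cH:5]1`, how high is the barrier, and how far have the changing bonds come at the transition state?

The forecaster could see the structures, the bonds that change, the level, the medium and the question, and it could see no number of the calculation. The step drawn here, read from left to right, is a 1,3-dipolar cycloaddition of a nitrile oxide to an alkyne. Partner A is `C[C:4]#[N+:8][O-:1]`, which bears O1, C4 and N8, and partner B is `[CH:5]#[C:6]OCC`, which bears C5 and C6. In the product, C4 is bonded to C5 and O1 is bonded to C6, so a ring of five atoms closes: O1, N8, C4, C5 and C6. The methyl group stands on C4 and the ethoxy group stands on C6, while C5 keeps its hydrogen.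

The forecaster reasoned that the ethoxy group should push electron density onto C5. It concluded that C5 would be the nucleophilic end of partner B. In the forecaster's view C4 would be the electrophilic end of partner A, and O1 would be its electron-rich end. The forecaster argued that the main orbital interaction should therefore join C5 to C4. It reasoned that C6 would be a poor partner for O1, so O1-C6 should stay the longer of the two forming bonds at the transition state. It judged that the gap between the orbitals of the two partners should be small, and that this should ease the barrier above their complex. The forecaster reasoned that a strongly exothermic ring closure should give an early transition state.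

In the calculation, the path runs in one stage. For the energies, the level is ωB97M-V/def2-TZVP//B3LYP-D3(BJ)/def2-SVP in the gas phase, the energies are given in electronic energy and a barrier is counted from the complex of the two partners, unless something else is named. One set of structures, the saddle point and the minima on both sides as optimised at B3LYP-D3(BJ)/def2-SVP, gives a barrier in electronic energy above the complex of the two partners in the gas phase of 14.7 kcal/mol at B3LYP-D3(BJ)/def2-SVP, 14.7 kcal/mol at B3LYP/6-31G(d), 13.1 kcal/mol at B3LYP-D3(BJ)/6-31G(d), 18.5 kcal/mol at ωB97X-D/6-311+G(d,p) and 18.3 kcal/mol at ωB97M-V/def2-TZVP. The blind forecast of 12.0 kcal/mol for the barrier in electronic energy above the complex of the two partners at ωB97M-V/def2-TZVP//B3LYP-D3(BJ)/def2-SVP in the gas phase lies 6.3 kcal/mol under the calculated value. Deforming the two partners comes at a cost, and the electronic distortion energy of partner A at B3LYP-D3(BJ)/def2-SVP in the gas phase, 15.2 kcal/mol, is larger than that of partner B, 6.4 kcal/mol. Against that cost stands an electronic interaction energy of -13.4 kcal/mol between the two distorted partners at the transition state at B3LYP-D3(BJ)/def2-SVP in the gas phase.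

Next come the forming bonds. The product has C4-C5 at 1.43 Å at the product end of the path and O1-C6 at 1.34 Å. The optimised saddle point has C4-C5 at 2.16 Å at the transition state. The forecast of 2.20 Å for C4-C5 is 0.04 Å longer than the calculated value and counts as a hit. Turning to the oxygen end, the same structure has O1-C6 at 2.70 Å. The forecast of 2.55 Å for O1-C6 is 0.15 Å shorter than the calculated value and counts as a hit.

Charges are IAO charges and bond orders are Wiberg bond orders in the IAO basis, at B3LYP-D3(BJ)/def2-SVP. The forming bonds carry a bond order of 0.27 for C4-C5 at the transition state and a bond order of 0.13 for O1-C6. Among the bonds of the two partners, the calculation has a bond order of 1.37 for N8-O1, a bond order of 2.15 for C4-N8 and a bond order of 2.46 for C5-C6. Partner B has given up 0.06 e of charge at the transition state, and partner A has taken up 0.06 e of charge at the transition state. C4-C5 has covered 22% of the way to its product bond order at the transition state, and O1-C6 has covered 11% of the way to its product bond order. On average the two forming bonds stand at 17% of their change in bond order, with a synchronicity of 0.68 at the transition state. Along the path C4-C5 changes before O1-C6. The blind forecast that the transition state would be early holds: this is an early transition state.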